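Read from `[CH:4]#[N+:2][CH2-:9].CC[C:6](C(F)(F)F)=[O:1]>>CC[C@@:6]1(C(F)(F)F)[CH:4]=[N:2][CH2:9][O:1]1`, the bonds to be made are C4-C6 and C9-O1, and no bond has to be broken outright. As drawn, from left to right, this step is a 1,3-dipolar cycloaddition of a nitrile ylide to a carbonyl group.

What are the two molecules on the left? The ylide `[CH:4]#[N+:2][CH2-:9]` is a chain of three atoms. C4 bears one hydrogen and a triple bond to N2, N2 carries a formal positive charge, and C9 is a methylene end with a formal negative charge. Its partner `CC[C:6](C(F)(F)F)=[O:1]` is a ketone with the carbonyl carbon C6 double-bonded to O1.

What sits at the carbonyl carbon? C6 bears an ethyl group and a trifluoromethyl group.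

What stands on the right? The product `CC[C@@:6]1(C(F)(F)F)[CH:4]=[N:2][CH2:9][O:1]1` is a neutral five-membered ring with one oxygen and one nitrogen among its atoms.

How do the drawn bonds differ on that side? C6-O1 drops to a single bond, and the carbon-nitrogen triple bond of the ylide appears as a double bond in the ring. Both formal charges are gone.

What has C6 become? It has four different substituents, and the product is drawn with one configuration at this centre.

The comparison is of electronic energies in the gas phase; one set of geometries, optimised at B3LYP-D3(BJ)/def2-SVP, serves both levels; each reaction energy is taken between the separate, relaxed molecules of the two sides.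

From B3LYP/def2-SVP to B3LYP-D3(BJ)/def2-SVP this step's reaction energy goes from -52.3 kcal/mol to -58.7 kcal/mol, a shift of -6.4 kcal/mol.

In this class, with 51 steps counted, the shift has a median of -7.0 kcal/mol, eight of ten from -8.4 kcal/mol to -4.8 kcal/mol; this step, one of those counted, lies inside that span.

Given a further step of the class, take 7.0 kcal/mol off the value at B3LYP/def2-SVP, and the result estimates that step's reaction energy at B3LYP-D3(BJ)/def2-SVP, allowing 2.2 kcal/mol, that span's farthest reach from its median; the margin tells how well the one level can stand in for the other in this class, not how accurate either is.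

This step by the rule: -52.3 kcal/mol less 7.0 kcal/mol comes to -59.3 kcal/mol; the calculation at B3LYP-D3(BJ)/def2-SVP has -58.7 kcal/mol; the difference, 0.6 kcal/mol, is inside the margin.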